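In the reaction `C(OCC)(c1[nH]c(C(c2cc(C)c([c:6]c2)OC[CH:1]=[CH2:8])(CCC)CCC)cc1)=O>>c1(C(CCC)(c2ccc([nH]2)C(=O)OCC)CCC)cc(C)c2OC[CH:1][CH2:8][c:6]2c1`, C6 is the ring carbon without a hydrogen, next to the ring carbon that carries the allyl ether oxygen. A methyl group flanks that oxygen on its other side. C8 is the methylene end of the allyl group, and C1 is the inner alkene carbon, double-bonded to C8.

Which bonds change? C8-C6 forms and C8-C1 falls to a single bond, and the unpaired electron of the product sits on C1.

As drawn, the step is an attack of an aryl radical on an allyl group that makes a six-membered ring.

What would one expect from these structures? The forecaster reasoned that the very reactive aryl radical should add readily to C8. It expected an early transition state with a long forming bond because the step should release much energy. The forecaster thought the tether would add a penalty to the barrier because the allyl group would have to rotate to bring C8 to C6. It expected the closing ring to constrain the transition state. The forecaster judged that the remote quaternary carbon and the pyrrole ester should do almost nothing.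

How long are the two bonds at the saddle point? The optimised structures have C8-C1 at 1.32 Å at the start of the path and C8-C1 at 1.34 Å at the saddle point. For the forming bond the computation finds C8-C6 measuring 2.31 Å at the saddle point.

The forecast of 2.27 Å for C8-C6 proved 0.04 Å too short.

The new ring has C8-C6 measuring 1.51 Å at the end of the path and C8-C1 at 1.48 Å at the path's product end.

How high does the barrier lie? Here numbers mean gas-phase electronic energy, measured from the minimum on the reactant side.

A neural network potential named OrbMol v2 yielded the coordinates and energies.

The step faces a barrier that comes to 8.5 kcal/mol. The barrier comes from one initial conformer.

The blind guess of 7.5 kcal/mol for the barrier came out 1.0 kcal/mol too low.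

Where does the step finish? Its energy balance is a reaction energy that comes to -38.4 kcal/mol between the minima at either end. The potential was built to copy ωB97M-V in def2-TZVPD.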